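What happens when the substrate meets the cyclohexyl azide, and what does the step cost?

The reaction as drawn is `C1CN2C[C@H]1[C@@H](/C=N/OC[C:1]#[CH:6])C2.C1CCC(CC1)[N:8]=[N+:7]=[N-:4]>>[C@@H]12[C@@H](/C=N/OC[c:1]3[cH:6][n:4][n:7][n:8]3C3CCCCC3)CN(CC2)C1`. In the substrate, C6 is the terminal alkyne carbon and carries a hydrogen. C1, its partner in the triple bond, carries a methylene group. That methylene is bonded to the oxygen of an oxime ether, whose carbon bears a bicyclic amine. In the cyclohexyl azide, N8 carries the cyclohexyl ring, N7 is the central nitrogen, and N4 is the end nitrogen with no group on it. The bonds C6-N4 and C1-N8 must form, and the ring of C1, C6, N4, N7 and N8 closes. In the product this ring carries the cyclohexyl group on N8, the methylene on C1 and a hydrogen on C6.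

The drawing shows a cycloaddition of an azide to a terminal alkyne that gives the 1,5-triazole.

The forecaster saw the structures, the bonds that change, the method and the questions, but no number. The forecaster reasoned that neither partner was strongly activated. It expected the cost to lie in bending the azide and the alkyne before much bonding was gained. The cyclohexyl group on N8 would face the methylene on C1, and that should add to the barrier. The forecaster reasoned that the step would release much energy, so the transition state should be early. It expected N4 to come closer to the unsubstituted carbon C6. C1 and N8 should stay further apart. Both geometries and energies were computed with a neural network potential, OrbMol v2. The potential imitates ωB97M-V with def2-TZVPD. Geometries and energies both include a correction from a small network taught on like steps at the potential's target DFT level.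

The computed structure shows C6-N4 measuring 2.08 Å and C1-N8 at 2.19 Å at the transition state. The guess of 2.03 Å for C6-N4 is 0.05 Å shorter than the calculated value. The guess of 2.24 Å for C1-N8 is 0.05 Å longer than the calculated value. For comparison, the computation shows C6-N4 at 1.35 Å at the path's product end and C1-N8 at 1.36 Å at the end of the path.

Wiberg bond orders and charges were taken from GFN2-xTB. The new bonds show C6-N4 with a bond order of 0.30 in the transition structure and C1-N8 with a bond order of 0.24. The bonds within the two partners appear as C6-C1 with a bond order of 2.58, N8-N7 with a bond order of 1.49 and N7-N4 with a bond order of 2.04.

What remains is the height of the step and the energy of the product.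

The measure is gas-phase electronic energy, from the complex of both partners.

The calculation arrives at an activation barrier of 23.3 kcal/mol. The blind guess of 23.0 kcal/mol for the barrier lies 0.3 kcal/mol under the calculated value. For the whole step there is a reaction energy that comes to -71.0 kcal/mol from start to end of the path. The barrier is counted from one arrangement and conformer of the partners, and a lower one is not ruled out.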